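What happens in `CCC[CH2:5][OH:9].COC(OC)[CH:3]=[O:6]>>CCC[CH:5]=[O:9].COC(OC)[CH2:3][OH:6]`, and how high is its barrier?

Let us take it slowly, and begin with somebody who saw only the structures. The forecaster pictured one cyclic event in which H5 would travel as a hydride and H9 would travel as a proton. Before we follow that thought any further, read the drawing with me. As drawn, from left to right, this step is an uncatalysed transfer of two hydrogens from an alcohol to a carbonyl group. Partner A is `CCC[CH2:5][OH:9]`, which bears H5, H9, C5 and O9, and partner B is `COC([CH:3]=[O:6])OC`, which bears C3 and O6.

On the left, C5 carries H5, a propyl chain and O9, and O9 carries H9. C3 and O6 make up the carbonyl group, and the carbon beside C3 bears two methoxy groups. Reading across the arrow, H5-C5 breaks and H5-C3 forms, while O9-H9 breaks and H9-O6 forms. C5-O9 rises to a double bond and C3-O6 drops to a single bond. C3 receives H5 and O6 receives H9, so each atom of the carbonyl group ends with a new hydrogen.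

Now back to the forecast. The forecaster reasoned that an uncatalysed cyclic transfer between neutral partners should be costly. It argued that the carbon-hydrogen bond of the alcohol would be strong. It thought the need to align four centres would add to the cost. It expected charge separation to be only weakly relieved. The forecaster judged that the methoxy groups should pull on C3 and that the propyl chain would make C5 a mediocre source of hydride. The forecaster concluded that the exchange should be close to thermoneutral. It reasoned that the transition state should therefore sit centrally along the path. It expected the proton between the two oxygens to be nearly symmetric yet still on the side of O9. It expected O9-H9 to be stretched moderately and H9-O6 to be somewhat longer.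

With those expectations on the table, we can turn to the calculation. First its terms: what follows is electronic energy at ωB97X-D/def2-TZVP on geometries from B3LYP-D3(BJ)/def2-SVP in the gas phase, with each barrier counted from the separated molecules, wherever nothing else is named.

How high is the climb, then? Two figures come out for it. One is a barrier that comes to 16.4 kcal/mol above the separated molecules, in electronic energy at B3LYP-D3(BJ)/def2-SVP in the gas phase. The other is a barrier that comes to 23.2 kcal/mol above the separated molecules, in electronic energy at ωB97X-D/def2-TZVP//B3LYP-D3(BJ)/def2-SVP in the gas phase. The blind forecast of 36.0 kcal/mol for the barrier in electronic energy above the separated molecules at ωB97X-D/def2-TZVP//B3LYP-D3(BJ)/def2-SVP in the gas phase was 12.8 kcal/mol too high.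

Across the whole step the balance is a -6.6 kcal/mol reaction energy between the separate, relaxed molecules of the two sides, in electronic energy at ωB97X-D/def2-TZVP//B3LYP-D3(BJ)/def2-SVP in the gas phase. At this level, and counted this way, the step is more downhill than the nearly thermoneutral exchange that the forecaster expected.

Where does the climb go? Each partner pays for reaching the shape it has at the saddle point. The electronic distortion energy of partner B at B3LYP-D3(BJ)/def2-SVP in the gas phase, 15.0 kcal/mol, is smaller than that of partner A, 43.2 kcal/mol. Against those costs stands an electronic interaction energy of -41.9 kcal/mol between the two distorted partners at the transition state at B3LYP-D3(BJ)/def2-SVP in the gas phase. The frontier orbitals are the next thing to look at. The gap from the HOMO of partner B to the LUMO of partner A at B3LYP-D3(BJ)/def2-SVP, 8.3 eV, is larger than the gap from the HOMO of partner A to the LUMO of partner B at B3LYP-D3(BJ)/def2-SVP, 6.0 eV.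

Now the geometry, starting with the two oxygens that share H9. On the O9 side the path opens with O9-H9 measuring 0.97 Å at the reactant end of the path and shows O9-H9 measuring 1.16 Å at the transition state. The forecast of 1.17 Å for O9-H9 was 0.01 Å too long, which counts as a hit. On the O6 side the path shows H9-O6 measuring 1.23 Å and closes with H9-O6 measuring 0.98 Å at the product end of the path. The blind forecast of 1.25 Å for H9-O6 at the transition state was 0.02 Å too long, which counts as a hit. Around H5, the optimised structure has H5-C5 measuring 1.34 Å and H5-C3 measuring 1.32 Å.

One more convention before we go on: bond orders are Wiberg bond orders in the IAO basis and charges are IAO charges, at B3LYP-D3(BJ)/def2-SVP.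

Charge comes next. Partner A has given up 0.25 e of charge at the transition state, and partner B has taken up 0.25 e of charge at the transition state. On the carbonyl carbon, C3 shows a charge of 0.26 e on C3 at the reactant end of the path and then a charge of 0.12 e on C3 at the transition state. On the carbonyl oxygen, O6 shows a charge of -0.36 e on O6 at the reactant end of the path and then a charge of -0.48 e on O6 at the transition state.

Now look at the changing bonds themselves, the ones that lose a hydrogen and then the ones that gain one. The bond order of H5-C5 at the transition state, 0.45, and that of O9-H9, 0.48, are about the same. The bond order of H9-O6 at the transition state, 0.40, is smaller than that of H5-C3, 0.47. Between the heavy atoms the saddle point has a bond order of 1.30 for C5-O9 at the transition state and a bond order of 1.33 for C3-O6. At the transition state, H5-C5 and H5-C3 are about equally far along, and at the transition state, H9-O6 and O9-H9 are about equally far along. The four forming and breaking bonds have made 49% of their change in bond order on average at the transition state. The calculation also reports a synchronicity of 0.96 at the transition state. The blind forecast that the transition state would be central holds: this is a central transition state.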